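How close can somebody get to the barrier and the transition state of this reaction with nothing but the structures to go on?

Let us begin with what the forecaster could see, and what it could not. It had the structures, the bonds that change, the level of the calculation, the medium and the question asked. Every computed number stayed hidden from it. So look at the same drawing first: `C[N:6]=[N+:4]=[N-:1].CC(C)[C:3](C)=[CH2:9]>>CC(C)[C@:3]1(C)[N:6](C)[N:4]=[N:1][CH2:9]1`.

As drawn, from left to right, this step is a 1,3-dipolar cycloaddition of an azide to an alkene.

Partner A is `C[N:6]=[N+:4]=[N-:1]`, which bears N1, N4 and N6, and partner B is `[CH2:9]=[C:3](C)C(C)C`, which bears C3 and C9.

Read the drawing atom by atom. In partner A a methyl group sits on N6, N4 stands in the middle, and N1 is the free end. In partner B the double bond joins C3 to the methylene end C9, and C3 also carries a methyl group and an isopropyl group. Two bonds form, N6-C3 and N1-C9, so a five-membered ring closes from N6, N4, N1, C9 and C3. In that ring C3-C9 is drawn as a single bond, N6-N4 is drawn as a single bond, and the nitrogen-nitrogen double bond lies between N4 and N1.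

The forecaster reasoned from those structures in a few moves. It reasoned that adding an azide to an unactivated alkene would carry an electronic cost of its own. An entropic penalty for bringing two molecules together should come on top of that. The forecaster expected a further cost from the methyl and isopropyl groups at C3. The forecaster guessed a free-energy barrier from those three costs.

The forecaster assumed that a transition state of this kind would sit midway along the path. Both forming bonds should still be long at that point. It reasoned that C3 would be the carbon best able to carry partial positive character. The forecaster concluded that the bond to C3 should lag, with N6-C3 the longer forming bond and N1-C9 the shorter. The forecaster guessed a length for each of them.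

Now to what the calculation gives, beginning with the frontier orbitals of the separated partners. Partner B carries the HOMO of partner B at -6.7 eV at B3LYP-D3(BJ)/def2-SVP, and partner A carries the LUMO of partner A at -0.8 eV at B3LYP-D3(BJ)/def2-SVP. Going the opposite way, partner A carries the HOMO of partner A at -7.0 eV at B3LYP-D3(BJ)/def2-SVP, and partner B carries the LUMO of partner B at 0.5 eV at B3LYP-D3(BJ)/def2-SVP. The gap from the HOMO of partner A to the LUMO of partner B at B3LYP-D3(BJ)/def2-SVP, 7.5 eV, is larger than the gap from the HOMO of partner B to the LUMO of partner A at B3LYP-D3(BJ)/def2-SVP, 6.0 eV.

The next question is how high the climb is. Unless something else is named, barriers are counted from the separated molecules and given in free energy (harmonic, 1 M), in the gas phase, at ωB97M-V/def2-TZVP//B3LYP-D3(BJ)/def2-SVP. For this step the calculation arrives at a barrier that comes to 32.2 kcal/mol in free energy (harmonic, 1 M) above the separated molecules at ωB97M-V/def2-TZVP//B3LYP-D3(BJ)/def2-SVP in the gas phase. The blind forecast of 34.0 kcal/mol for the barrier in free energy (harmonic, 1 M) above the separated molecules at ωB97M-V/def2-TZVP//B3LYP-D3(BJ)/def2-SVP in the gas phase was 1.8 kcal/mol too high, which counts as a hit. The same step has a reaction energy that comes to -15.1 kcal/mol in free energy (harmonic, 1 M) between the separate, relaxed molecules of the two sides at ωB97M-V/def2-TZVP//B3LYP-D3(BJ)/def2-SVP in the gas phase.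

From energies we move to the geometry of the saddle point. Along the path the bonds change in one stage. Take the bond at the substituted carbon C3. The optimised structure has N6-C3 at 2.21 Å at the transition state. The forecast of 2.40 Å for N6-C3 was 0.19 Å too long. Now look across the ring to the methylene end C9. Here the saddle point has N1-C9 at 2.12 Å. The forecast of 2.15 Å for N1-C9 was 0.03 Å too long, which counts as a hit. The finished ring carries N6-C3 at 1.48 Å at the product end of the path and N1-C9 at 1.48 Å.

One question remains, and it needs a definition. By bond order is meant the Wiberg bond order in the IAO basis, by charge the IAO charge, at B3LYP-D3(BJ)/def2-SVP. With that meaning fixed, ask how far the bonds have travelled. In the forming bonds the saddle point has a bond order of 0.29 for N6-C3 at the transition state and a bond order of 0.38 for N1-C9. The same structure has a bond order of 1.43 for N6-N4, a bond order of 1.52 for C3-C9 and a bond order of 2.06 for N4-N1. N6-C3 stands at 30% of its change in bond order, and N1-C9 stands at 38% of its change in bond order. The two forming bonds have made 34% of their change in bond order on average. The blind forecast that the transition state would be central does not hold: the saddle point is early.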